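`C[N-:8][N+:1]#[C:6]C(F)(F)F.C[C:4](CO)=[CH2:7]`

A methyl group sits on N8 and a trifluoromethyl group on C6 in `C[N-:8][N+:1]#[C:6]C(F)(F)F`, and N1 stands between these two atoms. N8 bears the formal negative charge and N1 the formal positive one. In the alkene `C[C:4](CO)=[CH2:7]` the two ends of the double bond are unlike: C4 carries a methyl group and a hydroxymethyl group and has no hydrogen, whereas C7 is a methylene end with two hydrogens. The chain of three atoms has N8 and C6 as its ends, and the double bond has C4 and C7 as its ends. These two pairs of ends can meet in two orientations, and this step takes one of them. The product is `C[N:8]1[N:1]=[C:6](C(F)(F)F)[CH2:7][C@:4]1(C)CO`: C6 is joined to the methylene carbon C7, and N8 is joined to C4. C6-C7 and N8-C4 are the two new bonds, and both form in the same step. C7-C4 drops to a single bond. C6-N1, drawn triple in the reactant, stands double in the product. N8, N1, C6, C7 and C4 close a five-membered ring, and the product is drawn without formal charges. In that ring N1 is bonded to N8 and C6 alone, and C4 bears four different groups and is drawn as a stereocentre. The two methyl groups, the hydroxymethyl group and the trifluoromethyl group pass through the step with their own bonds unchanged. At the saddle point the reacting atoms form a ring of five atoms. How high does that saddle point stand above the complex of the two partners?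

Each number in a solvent rests on single points at the gas-phase geometries, in electronic energy at B3LYP-D3(BJ)/def2-SVP, and is set against the gas phase; the barrier is counted from the complex of the two partners; up to 0.5 kcal/mol counts as about the same. The calculation finds a barrier of 9.7 kcal/mol in the gas phase. The conductor-like model raises the barrier by 0.7 kcal/mol in acetonitrile and raises it by 0.4 kcal/mol in toluene: the second counts as about the same as in the gas phase. SMD raises the barrier by 0.5 kcal/mol in acetonitrile and raises it by 0.1 kcal/mol in toluene: both count as about the same as in the gas phase. Which of the two continuum models is used, the conductor-like one or SMD, moves the barrier by no more than 0.5 kcal/mol for either solvent. The charges are IAO charges. The labelled atoms are N8, N1 and C6 of the three-atom chain and C4 and C7 of the alkene: C6-C7 and N8-C4 form at them, C7-C4 drops to a single bond, C6-N1 goes from triple to double as drawn, and N8-N1 is drawn single on both sides. The labelled atoms bear 0.14 e less charge, whatever its sign, at the transition state than at the reactant end of the path. Take 100 steps computed alike whose labelled atoms bear over 0.10 e less charge, signs aside, at the transition state: acetonitrile in the conductor-like model lowers the barrier in 31 of them, leaves it about the same in 36 and raises it in 33; this step is among the 33 with the higher barrier; in SMD acetonitrile leaves this step's barrier about the same.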